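`[CH:4]#[N+:6][S-:7].C[C:2]1=[CH:3]CCC1=O>>C[C@@:2]12C(=O)CC[C@@H:3]1[S:7][N:6]=[CH:4]2`

`[CH:4]#[N+:6][S-:7].CO[C:2]1=[CH:3]CCC1=O>>CO[C@:2]12C(=O)CC[C@H:3]1[S:7][N:6]=[CH:4]2`

Read from left to right, both reactions drawn here are of one class: each is a 1,3-dipolar cycloaddition of a nitrile sulfide to an alkene.

Both reactions use the same dipole, the nitrile sulfide, and the same kind of ring partner. In the nitrile sulfide, C4 carries one hydrogen and is triple-bonded to N6; N6 carries the formal plus charge and S7 the formal minus. The other partner is a cyclopentenone, a ring of five carbons with a ketone. Its ring double bond, C2-C3, sits next to the ketone carbon, which is bonded to C2, and C3 carries a hydrogen. In the methyl member and the methoxy member alike, C4-C2 forms and S7-C3 forms, C2-C3 drops to a single bond, and C4-N6 is drawn as a double bond in the product. No bond is drawn as breaking outright. The one change is the group on C2: a methyl group in the methyl member, and a methoxy group, joined through its oxygen, in the methoxy member. That group sits directly on a reacting atom, one that gains a bond. Each product has two five-membered rings sharing one bond: a cyclopentanone and a ring holding sulfur, nitrogen and three carbons. The shared bond is C2-C3, and the changed group stays on C2 at that ring fusion.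

Both levels are asked on one set of geometries, optimised at B3LYP-D3(BJ)/def2-SVP; the barriers are told in electronic energy, in the gas phase; either member's barrier starts from the separated molecules; no lower barrier is named where the two lie within 1.0 kcal/mol.

For the methyl member the barrier at B3LYP-D3(BJ)/def2-SVP is 3.4 kcal/mol, for the methoxy member it is 6.5 kcal/mol; the methyl member's is the lower by 3.1 kcal/mol.

At B3LYP-D3(BJ)/def2-TZVP the calculation gives 5.9 kcal/mol for the methyl member and 9.3 kcal/mol for the methoxy member; the methyl member's is the lower by 3.4 kcal/mol.

From B3LYP-D3(BJ)/def2-SVP to B3LYP-D3(BJ)/def2-TZVP the methyl member's barrier moves by +2.5 kcal/mol and the methoxy member's by +2.8 kcal/mol; the gap, the methoxy member's barrier less the methyl member's, goes from +3.1 kcal/mol to +3.4 kcal/mol: a move of 0.3 kcal/mol.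

Over 522 counted pairs, made of 364 reactions of this class, the same change of level moves a barrier by 2.7 kcal/mol in the median and a pair's gap by 0.4 kcal/mol, sizes without sign; eight of ten gaps move by 0.8 kcal/mol or less; counted over the 284 pairs whose gap is called at B3LYP-D3(BJ)/def2-SVP: the same order at B3LYP-D3(BJ)/def2-TZVP in 254, the other order in none, too close to call in 30; this pair is among those counted.

For a further pair of this class, the gap at B3LYP-D3(BJ)/def2-SVP carries over to B3LYP-D3(BJ)/def2-TZVP as it is, within 0.8 kcal/mol in eight cases of ten; a single barrier is another matter: its median move, 2.7 kcal/mol, is at least twice the gap's, 0.4 kcal/mol; what is counted is how the change of level carries through a pair, not the error of either level.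

This pair's own move of the gap, 0.3 kcal/mol, lies within the 0.8 kcal/mol of eight in ten; the methyl member has the lower barrier at B3LYP-D3(BJ)/def2-SVP and at B3LYP-D3(BJ)/def2-TZVP alike: the order holds.

How often such an estimate holds was counted on some computed cases of the class; for further cases it may hold less often.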